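In `C[N-:5][N+:2]#[C:7]C(F)(F)F.CC(C)C[C:1]#[CH:3]>>CC(C)C[c:1]1[n:5](C)[n:2][c:7](C(F)(F)F)[cH:3]1`, a methyl group sits on N5 and a trifluoromethyl group on C7, an isobutyl group sits on C1, and C3 carries only a hydrogen. As drawn, from left to right, this step is a 1,3-dipolar cycloaddition of a nitrile imine to an alkyne. Partner A is `C[N-:5][N+:2]#[C:7]C(F)(F)F`, which bears N2, N5 and C7, and partner B is `[CH:3]#[C:1]CC(C)C`, which bears C1 and C3. Two bonds form, C7-C3 and N5-C1. The drawn product holds a ring of five atoms. N2 stands in that ring between N5 and C7. Throughout what comes, by bond order is meant the Wiberg bond order in the IAO basis, by charge the IAO charge, at B3LYP-D3(BJ)/def2-SVP.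

From these structures the forecaster reasoned that the trifluoromethyl group would make C7 the most electrophilic site of partner A. It expected the alkyl group on C1 to push electron density toward C3. The forecaster concluded that C7 and C3 would be the best matched pair of atoms. C7-C3 was expected to lead, with a shorter distance and a larger bond order than N5-C1 at the saddle point. The forecaster thought that the groups on C1 and N5 would hold that end at a longer distance. The forecaster judged that partner A should bend easily. It expected the trifluoromethyl group to ease the barrier slightly and the isobutyl group to add to it slightly.

What, then, does the saddle point look like? The optimised structure has 2.28 Å for C7-C3 and 2.59 Å for N5-C1 at the transition state. The forecast of 2.18 Å for C7-C3 proved 0.10 Å too short, which counts as a hit. The forecast of 2.40 Å for N5-C1 proved 0.19 Å too short. The new bonds finish with a C7-C3 distance of 1.41 Å at the product end of the path and an N5-C1 distance of 1.37 Å.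

How far have the bonds come in terms of order? The saddle point carries a bond order of 0.23 for C7-C3 at the transition state and a bond order of 0.14 for N5-C1. Among the bonds already present, the same structure shows a bond order of 1.98 for C7-N2, a bond order of 1.56 for N2-N5 and a bond order of 2.65 for C3-C1. C7-C3 has covered 17% of the way to its product bond order, and N5-C1 has covered 11% of the way to its product bond order. The two forming bonds have made 14% of their change in bond order on average, and this is an early transition state. The same structure has a synchronicity of 0.79 at the transition state. Along the path the bonds change in one stage. Along the path C7-C3 changes before N5-C1. The blind forecast that C7-C3 would be further along than N5-C1 at the transition state has the numbers leaning in its favour: they put C7-C3 ahead, though not by enough on every measure for a firm call.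

Which orbital pairing lies closest in energy? The gap from the HOMO of partner A to the LUMO of partner B at B3LYP-D3(BJ)/def2-SVP, 7.9 eV, is larger than the gap from the HOMO of partner B to the LUMO of partner A at B3LYP-D3(BJ)/def2-SVP, 5.9 eV.

What remains is the height of the climb and the end of the path. For these, the setting, unless another is named: electronic energy, ωB97M-V/def2-TZVP//B3LYP-D3(BJ)/def2-SVP, the gas phase, with a barrier measured from the separated molecules. The calculation gives a barrier of 8.0 kcal/mol in electronic energy above the separated molecules at ωB97M-V/def2-TZVP//B3LYP-D3(BJ)/def2-SVP in the gas phase. The blind forecast of 9.5 kcal/mol for the barrier in electronic energy above the separated molecules at ωB97M-V/def2-TZVP//B3LYP-D3(BJ)/def2-SVP in the gas phase proved 1.5 kcal/mol too high, which counts as a hit. The step ends with a reaction energy that comes to -118.6 kcal/mol in electronic energy between the separate, relaxed molecules of the two sides at ωB97M-V/def2-TZVP//B3LYP-D3(BJ)/def2-SVP in the gas phase.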